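`C[C:1]#[N+:7][CH2-:2].C[C:6](Oc1ccccc1)=[CH2:4]`

The bonds to account for are C1-C4 and C2-C6, both new, in the step `C[C:1]#[N+:7][CH2-:2].C[C:6](Oc1ccccc1)=[CH2:4]>>C[C:1]1=[N:7][CH2:2][C@:6](C)(Oc2ccccc2)[CH2:4]1`. As drawn, from left to right, this step is a 1,3-dipolar cycloaddition of a nitrile ylide to an alkene. Partner A is `[CH2-:2][N+:7]#[C:1]C`, which bears C1, C2 and N7, and partner B is `[CH2:4]=[C:6](C)Oc1ccccc1`, which bears C4 and C6.

Before any number, what does the drawing itself say? C1 carries a methyl group. C2 is a methylene end with the formal negative charge, and N7, bonded to both, holds the formal positive charge. On the other partner, C4 is a methylene end, while C6 carries a methyl group and the phenoxy group. C4-C6 drops to a single bond, and C1-N7 drops from a triple to a double bond. The product holds a five-membered ring.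

The drawing leaves several things open. Does the path stop at an intermediate on the way? The path runs in one stage. Then how long are the two new contacts at the saddle point? The optimised structure has C1-C4 at 2.39 Å and C2-C6 at 2.47 Å at the transition state.

Distances alone do not tell how far each bond has come, so bond orders are needed. Charges are IAO charges and bond orders are Wiberg bond orders in the IAO basis, at B3LYP-D3(BJ)/def2-SVP. The calculation finds a bond order of 0.25 for C1-C4 at the transition state and a bond order of 0.23 for C2-C6. On average the two forming bonds stand at 25% of their change in bond order. Which of the new bonds has come further? At the transition state, C1-C4 and C2-C6 are about equally far along. Where on the path does that put the saddle point? The saddle point is early. The bonds already in place show a bond order of 1.63 for C4-C6 at the transition state and a bond order of 1.44 for C2-N7.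

Which partner gives electrons? Partner A has given up 0.13 e of charge at the transition state, and partner B has taken up 0.13 e of charge at the transition state.

Now the energies must be pinned down. Energies are given in electronic energy at PBE0-D3(BJ)/def2-TZVP//B3LYP-D3(BJ)/def2-SVP in the gas phase, unless something else is named, and a barrier is counted from the complex of the two partners. Do the frontier orbitals point the same way as the charge? The gap from the HOMO of partner A to the LUMO of partner B at B3LYP-D3(BJ)/def2-SVP, 5.0 eV, is smaller than the gap from the HOMO of partner B to the LUMO of partner A at B3LYP-D3(BJ)/def2-SVP, 6.1 eV. What does bending each partner into shape cost? The electronic distortion energy of partner B at B3LYP-D3(BJ)/def2-SVP in the gas phase, 7.9 kcal/mol, is smaller than that of partner A, 11.5 kcal/mol. The contact itself brings an electronic interaction energy of -12.0 kcal/mol between the two distorted partners at the transition state at B3LYP-D3(BJ)/def2-SVP in the gas phase.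

How high is the climb? The calculation arrives at a barrier of 11.4 kcal/mol above the complex of the two partners, in electronic energy at PBE0-D3(BJ)/def2-TZVP//B3LYP-D3(BJ)/def2-SVP in the gas phase. And where does the step end? It closes with a reaction energy between the minima at the two ends of the path, in electronic energy at PBE0-D3(BJ)/def2-TZVP//B3LYP-D3(BJ)/def2-SVP in the gas phase that comes to -70.9 kcal/mol.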